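`C[C:8]1=[C:9](Oc2ccccc2)[CH2:5]O[CH2:1]1>>C[c:8]1[c:9](Oc2ccccc2)[cH:5]o[cH:1]1.[H][H]`

`C[C:8]1=[C:9](c2cccc(Cl)c2)[CH2:5]O[CH2:1]1>>C[c:8]1[c:9](-c2cccc(Cl)c2)[cH:5]o[cH:1]1.[H][H]`

One class holds both reactions shown: taken from left to right as drawn, either one is a loss of dihydrogen from a five-membered ring (a 1,4-elimination across the ring).

Same in both reactions: the left-hand side is one molecule, a five-membered ring of one oxygen and four carbons. C1 and C5 are the two methylene carbons bonded to the ring oxygen, C9-C8 is the double bond between them, and a methyl group stands on C8. The right-hand side is two molecules: the ring, now with one hydrogen each on C1 and C5, and dihydrogen. The new bond is H5-H1; the C1-H1 and H5-C5 bonds are gone. Written with alternating bonds, the ring on the right-hand side has these changes: C5-C9 rises to a double bond, C8-C1 rises to a double bond, and C9-C8 drops to a single bond. The one group that changes stands on C9, on both sides of each reaction. The phenoxy member has a phenoxy group there, bonded through its oxygen. The 3-chlorophenyl member has a 3-chlorophenyl group there, bonded through a ring carbon, with the chlorine meta to that carbon. C9 is itself an atom whose ring bonds change. It is bonded directly to C5, the carbon of the broken H5-C5 bond, and it stands two bonds away from C1, through C8.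

Neither the kind of energy nor the level changes: each number is an electronic reaction energy at B3LYP-D3(BJ)/def2-SVP; structures are not part of the comparison: reactants and products are the gas-phase ones in both media; a difference of 1.0 kcal/mol or less is too close to call; above that, the lower reaction energy is the more negative or less positive one; one definition serves both members: right-hand side less left-hand side, taken between the separate, relaxed molecules of the two sides.

In the gas phase the phenoxy member shows a reaction energy of 15.5 kcal/mol, the 3-chlorophenyl member one of 14.3 kcal/mol; the difference comes to 1.2 kcal/mol, and the lower value belongs to the 3-chlorophenyl member.

The reaction energies in a conductor-like polarizable continuum model of acetonitrile are 15.8 kcal/mol (the phenoxy member) and 14.7 kcal/mol (the 3-chlorophenyl member); the two differ by 1.1 kcal/mol, with the 3-chlorophenyl member the lower.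

On paper, the 3-chlorophenyl member's reaction forwards and the phenoxy member's backwards add up to an exchange, whose energy is the 3-chlorophenyl member's reaction energy less the phenoxy member's.

As the medium changes, the phenoxy member's reaction energy shifts by +0.3 kcal/mol, the 3-chlorophenyl member's by +0.4 kcal/mol; the difference was -1.2 kcal/mol and becomes -1.1 kcal/mol: a change of 0.1 kcal/mol.

From 178 reactions of this class 213 pairs were formed and counted: this change of medium shifts a reaction energy by 1.1 kcal/mol and the difference within a pair by 0.1 kcal/mol, median sizes; in eight pairs out of ten the difference changes by at most 0.3 kcal/mol; for the 88 pairs that can be ranked in the gas phase, the ranking in the conductor-like model of acetonitrile is the same in 82, reversed in none and too close to call in 6; this pair is part of that count.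

Looking ahead to the next pair of this class, no correction is applied: the difference in the gas phase is taken over in the conductor-like model of acetonitrile, and eight times out of ten that misses by 0.3 kcal/mol or less; of the 88 ranked pairs the ranking survives in 82; the 0.1 kcal/mol of a difference compares with 1.1 kcal/mol for a reaction energy on its own: at least double; agreement between the two settings is counted; the accuracy of the continuum model is a separate matter.

In this pair the difference changes by 0.1 kcal/mol, within the rule's 0.3 kcal/mol; and the 3-chlorophenyl member keeps the lower reaction energy from the gas phase to the conductor-like model of acetonitrile.

How often such an estimate holds was counted on some computed cases of the class; for further cases it may hold less often.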